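`C[C:6]1(C)[C:1](=O)[O:5][C@H:9]1c1ncco1>>C[C:6](C)=[CH:9]c1ncco1.O=[C:1]=[O:5]`

`C[C:6]1(C)[C:1](=O)[O:5][C@@H:9]1c1ccoc1>>C[C:6](C)=[CH:9]c1ccoc1.O=[C:1]=[O:5]`

The two reactions drawn here belong to one class: read from left to right, each is a loss of carbon dioxide from a beta-lactone ([2+2] cycloreversion to an alkene).

What stays the same in both reactions is the core of the reactant: a four-membered beta-lactone ring with two methyl groups on one ring carbon. The ring runs from C1 through O5, C9 and C6 back to C1. C1 is the carbonyl carbon, O5 the ring oxygen, C6 the carbon with the two methyl groups, and C9 the carbon with one hydrogen and one ring substituent. In each reaction the C6-C1 bond breaks and the C9-O5 bond breaks. The C6-C9 bond rises to a double bond, and the O5-C1 bond rises to a double bond. The one group that is changed is the substituent on C9, which sits directly on a reacting atom. In the oxazol-2-yl member it is an oxazole ring, joined through its carbon between nitrogen and oxygen. In the 3-furyl member it is a furan ring, joined through a ring carbon that has no bond to the ring oxygen. The products are carbon dioxide, built from C1, O5 and the carbonyl oxygen, and an alkene in which C6 carries the two methyl groups and C9 carries the hydrogen and the ring substituent.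

One set of geometries, from the gas phase, serves both media; no lower barrier is named where the two lie within 1.0 kcal/mol; a barrier means, for both members, the height above the reactant at its lowest located minimum; every barrier below is an electronic energy at B3LYP-D3(BJ)/def2-SVP. In the gas phase the barrier is 33.4 kcal/mol for the oxazol-2-yl member and 32.6 kcal/mol for the 3-furyl member: the two lie 0.8 kcal/mol apart, too close to call. In a conductor-like polarizable continuum model of toluene, the oxazol-2-yl member has a barrier of 31.5 kcal/mol and the 3-furyl member one of 29.4 kcal/mol: the two lie 2.1 kcal/mol apart, and the 3-furyl member has the lower barrier. The change from the gas phase to the conductor-like model of toluene moves the oxazol-2-yl member's barrier by -1.9 kcal/mol and the 3-furyl member's by -3.2 kcal/mol; the gap between the two, counted as the 3-furyl member's barrier less the oxazol-2-yl member's, changes from -0.8 kcal/mol to -2.1 kcal/mol, by 1.3 kcal/mol. With 196 pairs of 106 reactions of this class counted, a single barrier moves by a median of 2.2 kcal/mol, the gap of a pair by a median of 0.8 kcal/mol, signs left aside; eight of ten gaps stay within 1.6 kcal/mol; 151 of the pairs have a gap that is called in the gas phase: in the conductor-like model of toluene the order is kept in 145 of these, turned round in none and too close to call in 6; the count takes in this pair too. Turning to a further pair of the class, the estimate of the gap in the conductor-like model of toluene is the gap in the gas phase, to within 1.6 kcal/mol in eight cases of ten; the barriers themselves move at least twice as far: 2.2 kcal/mol in the median against 0.8 kcal/mol; the 1.6 kcal/mol comes from the spread of the gaps' moves and says nothing of the error of the continuum model. With 1.3 kcal/mol, the move of this pair's gap lies within the allowance of 1.6 kcal/mol; too close to call in the gas phase, the pair's order is called in the conductor-like model of toluene: the 3-furyl member has the lower barrier.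

How often such an estimate holds was counted on some computed cases of the class; for further cases it may hold less often.

Outside that comparison, on the same geometries, the more reliable ωB97M-V/def2-TZVP gives gas-phase barriers of 42.7 kcal/mol for the oxazol-2-yl member and 39.4 kcal/mol for the 3-furyl member. By those values the 3-furyl member has the lower barrier.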